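Bonds to make and break, by label, in `C[Si:4](C)(C)[C:5](c1ccc(C#N)cc1)=[O:3]>>C[Si:4](C)(C)[O:3][C:5]c1ccc(C#N)cc1`: Si4-O3 is new on the right, and Si4-C5 is lost. The step drawn here, read from left to right, is a 1,2-shift of silicon from carbon to oxygen in an acylsilane.

Notes on the left-hand molecule: C5 is a carbonyl carbon, held to O3 by a double bond, to Si4 by a single bond and to a benzene ring by another single bond. The ring carries a cyano group para to the ring carbon attached to C5. Si4 is a tetravalent silicon whose four bonds go to three methyl groups and to C5. O3 is a terminal oxygen with C5 as its one neighbour, and it stands two bonds away from Si4 across the carbonyl carbon.

Now the right-hand molecule. O3 sits between Si4 and C5 as a two-coordinate oxygen, and the fourth bond of silicon goes to O3 in place of C5. C5-O3 drops to a single bond. C5 is drawn with two bonds, one to O3 and one to the ring, and it carries a lone valence pair with no hydrogen and no formal charge: a carbene carbon bearing a silyloxy group. Both sides are neutral. One molecule stands on each side, and the two are isomers.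

Energies, geometries and harmonic frequencies alike come from B3LYP-D3(BJ)/def2-SVP, gas phase; for both reaction energies the reactant side's energy is taken off the product side's: a difference between the reactant and the product, each at its lowest located minimum; throughout this class one molecule becomes another. For this step the calculation gives a reaction energy of 28.1 kcal/mol in electronic energy and of 27.2 kcal/mol with zero-point energy: its correction is -0.9 kcal/mol. Zero-point energy is what vibrations hold even at absolute zero; the number of molecules stays the same, so no free motion is traded for vibration: the correction comes from vibrations that have grown stiffer or softer. Whatever the class, over 14,077 computed steps in which one molecule becomes another, the largest with 26 non-hydrogen atoms, the correction has a median of 0.0 kcal/mol, and four in five lie between -0.9 kcal/mol and +1.8 kcal/mol; without a class to go by, the estimate is the electronic reaction energy itself, give or take 1.8 kcal/mol. Set apart as this class, 105 counted steps show a median correction of -0.7 kcal/mol, with -0.9 kcal/mol to -0.3 kcal/mol for four in five; this step's own correction lies at the lower end of that range. Knowing the class sharpens the estimate: take 0.7 kcal/mol off the electronic reaction energy of a further step to reach the one with zero-point energy, margin 0.4 kcal/mol, that range's farthest reach from its median; both margins are on the correction between the two kinds of energy, neither on the level's own error. On this step the coarser rule adds nothing: 28.1 kcal/mol against 27.2 kcal/mol computed, 0.9 kcal/mol apart, inside the coarser rule's margin of 1.8 kcal/mol. With the class's median instead, 28.1 kcal/mol less 0.7 kcal/mol makes 27.4 kcal/mol, 0.2 kcal/mol away from the computed 27.2 kcal/mol, inside the class's margin of 0.4 kcal/mol; on this step the class's rule is the closer of the two.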